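The question: in `COC(=O)[C:4](C)=[N+:8]=[N-:1].C[C:7](C)=[S:6]>>COC(=O)[C@@:4]1(C)[N:8]=[N:1][C:7](C)(C)[S:6]1`, which bonds change between the labelled atoms, and what does the calculation give for the barrier of this step? In the diazo compound, C4 carries a methyl group and a methyl ester group, attached through the carbonyl carbon of the ester, and it is doubly bonded to N8. N8 bears a formal positive charge and the end atom N1 a formal negative charge. In the other molecule, C7 carries two methyl groups and is doubly bonded to S6. The step drawn here, read from left to right, is a 1,3-dipolar cycloaddition of a diazo compound to a thiocarbonyl group. Two bonds form: C4-S6 joins the diazo carbon to the sulfur, and N1-C7 joins the end nitrogen to the thiocarbonyl carbon. C4-N8 drops to a single bond, and S6-C7 drops to a single bond. The product is a five-membered ring of C4, N8, N1, C7 and S6, with a double bond drawn between N8 and N1 and no formal charge on any atom. C4 is a stereocentre in the product, drawn with one configuration. The barriers told here are electronic energies, all at B3LYP-D3(BJ)/def2-SVP; every structure stays as optimised in the gas phase; a solvent model changes the energy alone; a barrier is counted from the separated molecules. The barrier of this step is 3.0 kcal/mol in the gas phase, 3.9 kcal/mol in a conductor-like polarizable continuum model of toluene; the shift with the change of medium is +0.9 kcal/mol. Taking the 46 counted steps of the class together, the median of the shifts is +0.9 kcal/mol, and +0.4 kcal/mol to +1.4 kcal/mol is the span of eight in ten; this step belongs to those counted and lies within that span. For a further step that belongs to this class, the class's rule gives that step's barrier in the conductor-like model of toluene as the one in the gas phase plus 0.9 kcal/mol; the margin that goes with the estimate is 0.5 kcal/mol, the span's greatest distance from the median; the margin is as wide as the shift scatters in the class and says nothing of a model's accuracy; with 0.5 kcal/mol of margin on 0.9 kcal/mol, eight cases of ten share the sign of the shift, while its size runs from +0.4 kcal/mol to +1.4 kcal/mol. For the step at hand, 3.0 kcal/mol plus 0.9 kcal/mol gives 3.9 kcal/mol, the very value computed in the conductor-like model of toluene, to the tenth; the barrier in the gas phase, left as it is, lies 0.9 kcal/mol from the value computed in the conductor-like model of toluene.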